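In `C/[CH:8]=[CH:6]/N.N[CH:7]=[O:2]>>C[CH:8]1[C@H:7](N)[O:2][C@H:6]1N`, the alkene carries a methyl group on C8 and an amino group on C6, drawn trans across the double bond, and formamide carries an amino group on its carbonyl carbon C7, which is double-bonded to O2. A carbon-carbon bond forms, a carbon-oxygen bond forms, a carbon-carbon double bond becomes a single bond and a carbon-oxygen double bond becomes a single bond: this pattern the step shares with the other members of its class, steps that start from two molecules, all from a public data set, all recomputed alike. The sorting looks at the changing bonds and at which of them share an atom, at nothing beyond in the molecules; the members hold up to 10 non-hydrogen atoms. The alkene partner is an enamine: its nitrogen is bonded directly to the alkene carbon C6. Formamide is an amide: its nitrogen is bonded directly to the carbonyl carbon C7. Each of C6, C8 and C7 bears one hydrogen as drawn. Two bonds form between the partners. C8-C7 forms between the methyl-bearing alkene carbon and the carbonyl carbon, and C6-O2 forms between the amino-bearing alkene carbon and the carbonyl oxygen. C6-C8 drops to a single bond, and C7-O2 drops to a single bond. At the saddle point C8, C7, O2 and C6 form a ring of four atoms. The product is an oxetane in which O2 links C6 and C7, each of which now bears an amino group and one hydrogen and is drawn as a defined stereocentre, while C8, bonded to both, bears the methyl group and one hydrogen. Electronic energies in the gas phase, barriers from the separated molecules; both levels on geometries from B3LYP-D3(BJ)/def2-SVP. -5.5 kcal/mol: by so much this step's barrier moves from B3LYP/def2-SVP, 47.6 kcal/mol, to B3LYP-D3(BJ)/def2-SVP, 42.1 kcal/mol. Eight of ten of the 193 steps of its class computed alike show a move between -7.1 kcal/mol and -4.8 kcal/mol, with a median of -5.7 kcal/mol: this step lies inside that span. For a next step of this class computed alike, add the class's median to its barrier at B3LYP/def2-SVP and allow 1.4 kcal/mol either way for the barrier at B3LYP-D3(BJ)/def2-SVP: in the class itself that held for eight of ten or more of the steps. 5.5 kcal/mol is this step's miss with nothing added, 0.2 kcal/mol its miss with the median added (47.6 kcal/mol gives 41.9 kcal/mol, against 42.1 kcal/mol at B3LYP-D3(BJ)/def2-SVP); the second is within the allowance. This step belongs to the 193 steps counted.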